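`c1coc(/[CH:4]=[CH:5]/[CH:2]=[CH2:7])c1.FC(F)[CH:8]=[O:6]`

A furan ring is bonded to C4, one end of a four-carbon chain whose other end, C7, is a methylene end, and a difluoromethyl group is bonded to the carbonyl carbon C8 of the aldehyde, whose oxygen is O6: `c1coc(/[CH:4]=[CH:5]/[CH:2]=[CH2:7])c1.FC(F)[CH:8]=[O:6]>>FC(F)[C@@H:8]1[C@H:4](c2ccco2)[CH:5]=[CH:2][CH2:7][O:6]1`. Two new bonds, C4-C8 and C7-O6, form. C5-C2 rises to a double bond, while C4-C5, C2-C7 and C8-O6 each drop to a single bond. The product holds a six-membered ring with one oxygen atom. The step drawn here, read from left to right, is a hetero-Diels-Alder reaction of a diene with a heterodienophile.

From these structures, the height of the barrier is the first question. The forecaster reasoned that the furan ring would raise the occupied orbital of the diene. It reasoned that the difluoromethyl group would lower the empty orbital of the aldehyde. The orbital gap should then be smaller than for an unactivated aldehyde. For the reaction energy, the forecaster reasoned that the new carbon-oxygen sigma bond would be a weaker gain than in an all-carbon case. It thought that the conjugation between the diene and the furan ring would be lost in the product. The step should then run downhill, to a lesser extent than an all-carbon case would.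

Unless something else is named, an energy here is an electronic energy at ωB97M-V/def2-TZVP on geometries from B3LYP-D3(BJ)/def2-SVP in the gas phase and a barrier is counted from the separated molecules. The transition state is endo, and the reacting atoms form a ring of six. The calculation places this saddle point at a barrier of 21.9 kcal/mol above the separated molecules, in electronic energy at ωB97M-V/def2-TZVP//B3LYP-D3(BJ)/def2-SVP in the gas phase. The blind forecast of 22.0 kcal/mol for the barrier in electronic energy above the separated molecules at ωB97M-V/def2-TZVP//B3LYP-D3(BJ)/def2-SVP in the gas phase was 0.1 kcal/mol too high, which counts as a hit.

From which point is that climb counted? A second starting point gives a barrier of 25.0 kcal/mol above the complex of the two partners, in electronic energy at ωB97M-V/def2-TZVP//B3LYP-D3(BJ)/def2-SVP in the gas phase. The same comparison of the two zeros can be made at the level of the geometries. Counted from the complex of the two partners the barrier in electronic energy at B3LYP-D3(BJ)/def2-SVP in the gas phase is 4.9 kcal/mol higher than counted from the separated molecules. The depth of the complex is no sharp number here: in a double-zeta basis close partners borrow each other's basis functions, and that lowers both the complex and the transition state by a few kcal/mol against the separated molecules.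

Now the level of theory. Keeping the structures of the saddle point and of the minima on both sides as B3LYP-D3(BJ)/def2-SVP gave them, the barrier in electronic energy above the separated molecules in the gas phase is 16.5 kcal/mol at B3LYP-D3(BJ)/def2-SVP, 15.9 kcal/mol at B3LYP-D3(BJ)/6-31G(d), 14.5 kcal/mol at PBE0-D3(BJ)/def2-SVP, 18.5 kcal/mol at PBE0-D3(BJ)/def2-TZVP and 21.9 kcal/mol at ωB97M-V/def2-TZVP. Each of these values can also be read as a shift. In the first case, going from B3LYP-D3(BJ)/def2-SVP to B3LYP-D3(BJ)/6-31G(d)//B3LYP-D3(BJ)/def2-SVP, in electronic energy in the gas phase, moves the barrier, counted from the separated molecules, by 0.6 kcal/mol: the two values count as about the same. Going from B3LYP-D3(BJ)/def2-SVP to PBE0-D3(BJ)/def2-SVP//B3LYP-D3(BJ)/def2-SVP, in electronic energy in the gas phase, lowers the barrier, counted from the separated molecules, by 2.0 kcal/mol, while going from B3LYP-D3(BJ)/def2-SVP to PBE0-D3(BJ)/def2-TZVP//B3LYP-D3(BJ)/def2-SVP, in electronic energy in the gas phase, raises the barrier, counted from the separated molecules, by 2.0 kcal/mol.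

One last variation remains for the barrier. Going from the gas phase to a conductor-like polarizable continuum model of acetonitrile at B3LYP-D3(BJ)/def2-SVP, in electronic energy, moves the barrier, counted from the separated molecules, by 0.1 kcal/mol: the two values count as about the same, and going from the gas phase to the SMD (solvation model based on density) continuum model of acetonitrile at B3LYP-D3(BJ)/def2-SVP, in electronic energy, moves the barrier, counted from the separated molecules, by 0.3 kcal/mol: the two values count as about the same. A further pair comes next. Going from the gas phase to a conductor-like polarizable continuum model of toluene at B3LYP-D3(BJ)/def2-SVP, in electronic energy, moves the barrier, counted from the separated molecules, by 0.0 kcal/mol: the two values count as about the same, and going from the gas phase to the SMD (solvation model based on density) continuum model of toluene at B3LYP-D3(BJ)/def2-SVP, in electronic energy, moves the barrier, counted from the separated molecules, by 0.4 kcal/mol: the two values count as about the same.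

Where the step leads comes last. The step has a -28.5 kcal/mol reaction energy between the separate, relaxed molecules of the two sides, in electronic energy at ωB97M-V/def2-TZVP//B3LYP-D3(BJ)/def2-SVP in the gas phase. The blind forecast of -20.0 kcal/mol for the reaction energy in electronic energy between the separate, relaxed molecules of the two sides at ωB97M-V/def2-TZVP//B3LYP-D3(BJ)/def2-SVP in the gas phase was 8.5 kcal/mol too high. The path shows a -22.7 kcal/mol reaction energy between the minima at the two ends of the path, in electronic energy at ωB97M-V/def2-TZVP//B3LYP-D3(BJ)/def2-SVP in the gas phase. The path also shows a -18.8 kcal/mol reaction energy between the minima at the two ends of the path, in electronic energy at B3LYP-D3(BJ)/def2-SVP in the gas phase.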